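`CC(=O)N(C)[c:9]1[n:6][n:4][cH:10][n:3][n:2]1.[CH:8]#[CH:11]>>CC(=O)N(C)[C@:9]12[N:6]=[N:4][C@H:10]([N:3]=[N:2]1)[CH:11]=[CH:8]2`

`c1ccc(O[c:9]2[n:6][n:4][cH:10][n:3][n:2]2)cc1.[CH:8]#[CH:11]>>c1ccc(O[C@:9]23[N:6]=[N:4][C@H:10]([N:3]=[N:2]2)[CH:11]=[CH:8]3)cc1`

One class holds both reactions shown: taken from left to right as drawn, either one is a Diels-Alder reaction of an azine with an alkyne.

The acetyl(methyl)amino member and the phenoxy member share their core. On the left-hand side of each stand two molecules: a six-membered ring of four nitrogens and two carbons, running C9, N2, N3, C10, N4, N6 and back to C9, and the alkyne C8-C11, with one hydrogen on each carbon. On the right-hand side of each stands one molecule, a cage with C9 and C10 as its bridgeheads. Two bonds are new there: C9-C8 and C10-C11. Three two-atom bridges now link C9 and C10, namely N2-N3, N6-N4 and C8-C11. No bond of the left-hand side is gone outright; the change among the old bonds is one of bond type. The triple bond C8-C11 is a double bond on the right-hand side. N2-N3 and N6-N4 each rise to a double bond. C9-N2, C9-N6, N3-C10 and N4-C10 each drop to a single bond. The one group that is changed stands on C9: the acetyl(methyl)amino member has the nitrogen of its acetyl(methyl)amino group bonded there, the phenoxy member the oxygen of its phenoxy group. On both sides of both reactions this group sits directly on C9, one of the two ring carbons that takes a new bond.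

The level B3LYP-D3(BJ)/def2-SVP and electronic energy are common to the four reaction energies; two reaction energies within 1.0 kcal/mol of each other are too close to call; otherwise the more negative one is named as the lower; for both members the reaction energy is taken between the separate, relaxed molecules of the two sides, right-hand side less left-hand side; reactants and products keep their gas-phase structures, and the solvent model is applied to these in a single-point calculation.

In the gas phase the reaction energy of the acetyl(methyl)amino member is -35.6 kcal/mol and that of the phenoxy member -39.6 kcal/mol; the phenoxy member's reaction energy is the lower of the two, by 4.0 kcal/mol.

In a conductor-like polarizable continuum model of acetonitrile, -33.5 kcal/mol is computed as the reaction energy of the acetyl(methyl)amino member, -35.1 kcal/mol as that of the phenoxy member: the phenoxy member is lower in reaction energy by 1.6 kcal/mol.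

The phenoxy member's reaction energy less the acetyl(methyl)amino member's equals the energy of an exchange on paper, in which the phenoxy member's reaction runs forwards and the acetyl(methyl)amino member's backwards.

The shifts from the gas phase to the conductor-like model of acetonitrile are +2.1 kcal/mol (the acetyl(methyl)amino member) and +4.5 kcal/mol (the phenoxy member); the difference was -4.0 kcal/mol and becomes -1.6 kcal/mol: a change of 2.4 kcal/mol.

For 100 counted pairs from 84 reactions of the class, 0.4 kcal/mol is the median size of a difference's change, 3.2 kcal/mol that of a reaction energy's shift; in eight pairs out of ten the change is 0.7 kcal/mol or less; for the 82 pairs that can be ranked in the gas phase, the ranking in the conductor-like model of acetonitrile is the same in 74, reversed in none and too close to call in 8; this pair is one of the pairs counted for the class.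

Given a further pair from this class, take the difference as it stands in the gas phase and use that value in the conductor-like model of acetonitrile: eight pairs out of ten stay within 0.7 kcal/mol; in 74 of the 82 ranked pairs the lower member stays the same; single reaction energies are shifted at least twice as much, 3.2 kcal/mol against 0.4 kcal/mol in the median; the accuracy of the continuum model is not what these counts test.

This pair: a change of 2.4 kcal/mol in the difference, outside the 0.7 kcal/mol that covers eight pairs in ten; in the gas phase as in the conductor-like model of acetonitrile, the lower reaction energy belongs to the phenoxy member.

How often such an estimate holds was counted on some computed cases of the class; for further cases it may hold less often.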